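Let us put the starting structure on the board, `[H]/N=[C:2]1\[N-:9][CH2:6][N@H+:4]1N`, and read what sits where. It is a four-membered ring made of C2, N9, C6 and N4. C2 carries an exocyclic imine nitrogen with its own hydrogen. N9 is drawn with a formal negative charge and has two ring neighbours, C2 and C6, and nothing else. C6 is a plain methylene carbon. N4 is drawn with a formal positive charge; it bears one hydrogen and an amino group, and it is joined to both C2 and C6. The two formal charges stand across the ring from one another, with a carbon between them on either side.

Now the product, `[H]/N=[C:2](\[N:9]=[CH2:6])[NH:4]N`. The ring is gone. N4 keeps its hydrogen, its amino group and its link to C2, and is drawn neutral. C6 is now a terminal methylene, attached only to N9. So, as drawn, N4-C6 breaks, and C6-N9 rises to a double bond. The exocyclic imine on C2 is drawn the same on both sides. The reacting atoms are simply the four atoms of the ring.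

What do we want to know? How high is the barrier for opening this ring? Where along the path does the transition state lie? And how long is N4-C6 there, and how much bond is left in it?

Two conventions, so that we all read the numbers the same way. On the bonding side, by bond order is meant the Wiberg bond order in the IAO basis, by charge the IAO charge. On the energy side, barriers are counted from the minimum at the reactant end of the path; unless something else is named they are given in electronic energy, in the gas phase, at B3LYP-D3(BJ)/def2-SVP.

We walk from the ring toward the open chain and keep our eyes on the one bond that has to go, the link between the ammonium nitrogen and the methylene carbon. We stop at the top of the profile and look at that bond: 34% into the stretch of the path in which the bonds change, the electronic energy at B3LYP-D3(BJ)/def2-SVP in the gas phase stands at 8.6 kcal/mol above the minimum at the reactant end of the path; N4-C6 is 1.87 Å long (bond order 0.58). As for the place of this stop, the transition state comes at 34% of the stretch of the path in which the bonds change. For the opening of the ring the calculation gives an 8.6 kcal/mol barrier in electronic energy above the minimum at the reactant end of the path at B3LYP-D3(BJ)/def2-SVP in the gas phase. Re-evaluating the energy on the same geometries yields an 11.7 kcal/mol barrier in electronic energy above the minimum at the reactant end of the path at ωB97M-V/def2-TZVP//B3LYP-D3(BJ)/def2-SVP in the gas phase.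

Does the path pause anywhere on the far side, or does it run through? In the calculation, the path runs in one stage.

What is left to look at is the product end. There the questions are how far the methylene carbon stands from N4, what remains between them, and where the energy lies relative to the ring we started from. Close to the end of the walk, 94% into the stretch of the path in which the bonds change, the electronic energy at B3LYP-D3(BJ)/def2-SVP in the gas phase stands at 13.4 kcal/mol below the minimum at the reactant end of the path; N4-C6 is 2.32 Å long (bond order 0.08).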